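`CS[C:5](=[S:4])[O:8][C@H:9](C)[CH2:2]CC(=O)C(F)(F)F`

Which of the bonds H2-S4, H2-C2 and C9-O8 have to be made, and which broken, in this reaction: `CS[C:5](=[S:4])[O:8][C@H:9](C)[CH2:2]CC(=O)C(F)(F)F>>CS[C:5]([SH:4])=[O:8].C/[CH:9]=[CH:2]/CC(=O)C(F)(F)F`?

As drawn, from left to right, this step is a Chugaev elimination.

H2-S4 is the new bond. H2-C2 breaks, and H2 passes from C2 to S4. C9-O8 breaks as well, and with it goes the link between the two product molecules.

What stands on the left? One molecule, `CS[C:5](=[S:4])[O:8][C@H:9](C)[CH2:2]CC(=O)C(F)(F)F`. C5 is a thiocarbonyl carbon: it holds S4 by a double bond, O8 by a single bond, and a methylthio group as its third partner. O8 links C5 to C9, a stereocentre that also bears a methyl group and one hydrogen. C9 is bonded to C2, a methylene carbon, and H2 is one of the two hydrogens on C2. The remaining partner of C2 is a further methylene group, which leads to a ketone carbonyl capped by a trifluoromethyl group.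

What stands on the right? Two molecules. In `CS[C:5](=[O:8])[SH:4]`, C5 carries O8, the methylthio group and S4, and S4 now bears the former H2. The other molecule, `C/[CH:9]=[CH:2]/CC(=O)C(F)(F)F`, is an alkene, trans as drawn, with the methyl group on C9 and, on C2, the methylene group that leads to the trifluoromethyl ketone.

What becomes of the bonds between atoms that stay joined? C2-C9 rises to a double bond. O8-C5 rises to a double bond. C5-S4 drops to a single bond. C9 is a stereocentre on the left and an alkene carbon on the right. In the reactant, S4, C5, O8, C9, C2 and H2 are linked in one chain, and the new bond H2-S4 joins its two ends.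

The comparison is of electronic energies in the gas phase; both levels are run on one set of geometries, from B3LYP-D3(BJ)/def2-SVP; by reaction energy is meant the difference between the separate, relaxed molecules of the two sides. This step's reaction energy is 8.5 kcal/mol at B3LYP/def2-SVP and 17.1 kcal/mol at B3LYP-D3(BJ)/def2-SVP: the reaction energy shifts by +8.6 kcal/mol. In this class, with 148 steps counted, shifts run from +5.4 kcal/mol to +10.0 kcal/mol in eight cases of ten, with a median of +7.6 kcal/mol; this step is among those counted and lies inside that span. On a further step of the class, the reaction energy at B3LYP-D3(BJ)/def2-SVP is estimated as the one at B3LYP/def2-SVP plus 7.6 kcal/mol, with a margin of 2.4 kcal/mol (how far the span above reaches from its median); what the margin covers is the shift's spread among the counted steps, not the error of either level. On this step: 8.5 kcal/mol plus 7.6 kcal/mol gives 16.1 kcal/mol; the value computed at B3LYP-D3(BJ)/def2-SVP is 17.1 kcal/mol; the difference, 1.0 kcal/mol, is inside the margin.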